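`c12c(cccn2)cc([NH:14][C:13]([CH2:3][n:1]2c3ccccc3[n:5][c:10]2-[c:12]2[cH:11]ccc[c:2]2[N+:8]([O-:9])=[O:7])=O)cc1`

The groups that flank C10-C12 come first in answering your question of how this ring swings round: `c12c(cccn2)cc([NH:14][C:13]([CH2:3][n:1]2c3ccccc3[n:5][c:10]2-[c:12]2[cH:11]ccc[c:2]2[N+:8]([O-:9])=[O:7])=O)cc1`

Around C10-C12, N5 is bare, N1 bears a methylene carbon, C11 bears a hydrogen and C2 bears a nitro group.

Read the two sides of that bond in turn. On the side of N1 and N5 lies a benzimidazole, its imidazole ring fused to a benzene ring, with C10 as the carbon between both nitrogens. On the other side lies a benzene ring, attached through C12, and the nitro group on it joins through C2-N8 and carries the oxygens O7 and O9.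

The motion is the passage of two joined aromatic rings through one plane.

Now follow the arm on N1. C3 is the methylene carbon, with H3 as one of its hydrogens. It leads to C13, the carbonyl carbon of an amide, and the amide nitrogen carries H14 and a quinoline ring system.

The origin of both energies and geometries is OrbMol v2 (a neural network potential).

The drawing leaves several things open, and each deserves a question before any figure appears. Which atom meets which during the passage? How far does the twist go at each of the three points? Which contacts tighten at the top? What becomes of H14 and O9, the amide hydrogen and the nitro oxygen? Do the arm and the nitro group stay still while the rings turn? And what does the whole passage cost?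

Take the meeting of the atoms first.

At the top N1 faces C11 and N5 faces C2.

The passage with N1 facing C2 was not computed.

At the top the twist about C10-C12 comes to 4°; it is about 65° at the outset and about 80° at the finish. The torsion N1-C10-C12-C2 is 178° at the top.

Now the contacts. At the top, where N1 meets C11, H3···H11 is down to 1.99 Å. Where N5 passes C2, N5···N8 closes to 2.61 Å at the top. The angle C10-C12-C11 is 121° at the outset, 124° at the top and 120° at the finish.

Look next at the amide arm. At the top the contact H14···O9 stands at 5.0 Å; it is 2.2 Å at the outset and 6.8 Å at the finish. The group joined through C3-N1 turns as well. The dihedral angle C13-C3-N1-C10 is 68° at the top. A turn about C2-N8 comes with the motion.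

Now the cost.

Gas-phase electronic energy is meant, counted from the starting form, unless said otherwise.

The passage carries a 9.4 kcal/mol barrier in electronic energy.

The path began from one initial conformer.

The end lies 2.2 kcal/mol above the start in electronic energy. That leaves 7.2 kcal/mol in electronic energy for the reverse step. In free energy at 298 K, the end minus the start is 0.5 kcal/mol.

The potential approximates ωB97M-V/def2-TZVPD.

Put on the thermal scale, the climb comes to 9.3 kcal/mol as the free energy of activation at 298 K (Grimme's treatment of low modes).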